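In `CC1(C)CC(CC(N1)(C)C)NC(=O)C(N(c1ccc(c([c:5]1)OC(C)C)Cl)C[CH:6]=[CH2:7])=O>>c1cc(Cl)c([c:5]2[C@@H:6]([CH2:7])CN(C(=O)C(NC3CC(NC(C)(C)C3)(C)C)=O)c21)OC(C)C`, the radical centre C5 is a ring carbon of the arene, and its two ring neighbours carry the isopropoxy group and the nitrogen. The chlorine stands on the next ring carbon beyond the isopropoxy group. The nitrogen bears two substituents: an acyl group with two adjacent carbonyl groups, the second of them an amide, and a methylene group that links it to C6. C6 carries one hydrogen and is double-bonded to C7, a terminal methylene carbon. As drawn, the step is an attack of an aryl radical on an allyl group that closes a five-membered ring. As drawn, one new bond is required: C6-C5 forms. C7-C6 becomes single, and the radical centre of the product is C7, a methylene carbon attached to the new ring. C6 is drawn as a stereocentre in the product. The drawing leaves several things open. How close do C5 and C6 come at the saddle point? How long is C7-C6 there? How high is the barrier, and where does the step finish in energy? The calculation finds C6-C5 of length 2.29 Å at the transition state and a C7-C6 distance of 1.35 Å in the transition state. The double bond of the reactant has C7-C6 measuring 1.32 Å at the reactant end of the path. The two bonds in the drawn product show a C6-C5 separation of 1.52 Å at the product end of the path and a C7-C6 distance of 1.48 Å at the end of the path. For the energies that come next, the zero is the reactant-side minimum, with gas-phase electronic energy. Energies and coordinates are those of a neural network potential named OrbMol v2. The closure has a barrier of 3.7 kcal/mol. The step comes with a reaction energy of -32.8 kcal/mol, from one end of the path to the other. One starting conformer stands behind the barrier. The potential imitates ωB97M-V with def2-TZVPD.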